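`COC(OC)[C:9](=[O:6])[C:8]1=[C:2]([CH3:3])CCC1>>COC(OC)/[C:9]([OH:6])=[C:8]1\CCC[C:2]1=[CH2:3]`

`Fc1cccc([C:9]([C:8]2=[C:2]([CH3:3])CCC2)=[O:6])c1>>Fc1cccc(/[C:9](=[C:8]2\CCC[C:2]2=[CH2:3])[OH:6])c1`

The two reactions shown share their class: either one, taken from left to right as drawn, is a [1,5] sigmatropic shift of hydrogen from a methyl group, cis to the carbonyl group, to the oxygen of an enone or enal, giving a dienol.

One group separates the two reactions: on C9 the dimethoxymethyl member carries a carbon with two methoxy groups and one hydrogen, and the 3-fluorophenyl member carries a benzene ring with a fluorine at the meta position. On the left-hand side of each reaction stands a cyclopentene. C8 and C2 are its two alkene carbons, joined by a double bond in the five-membered ring. C8 bears the ketone carbon C9, which has its double bond to O6. C2 bears the methyl carbon C3, and H3 is one of the hydrogens of that methyl group. On the right-hand side of each reaction stands a dienol with a hydroxyl group on C9 and a methylene end on C2. The bond changes are the same in both reactions. H3-O6 is the new bond, and H3-C3 is lost. C3-C2 rises to a double bond, and C8-C9 rises to a double bond. C2-C8 drops to a single bond, and C9-O6 drops to a single bond. The varied group stands directly on C9, an atom whose bonds change: on the left it is attached to the ketone carbon, on the right to the carbon bearing the hydroxyl group. The two methoxy oxygens and the fluorine stand further off.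

Which member has the lower, that is the more negative, reaction energy is said only for differences above 1.0 kcal/mol; neither the kind of energy nor the medium changes: each number is an electronic reaction energy in the gas phase; both reaction energies are defined alike: the difference between the reactant and the product, each at its lowest located minimum, with the left-hand side subtracted; the same structures, those optimised at B3LYP-D3(BJ)/def2-SVP, are used at both levels.

The reaction energies at M06-2X/def2-TZVP are 9.4 kcal/mol (the dimethoxymethyl member) and 10.6 kcal/mol (the 3-fluorophenyl member); the two differ by 1.2 kcal/mol, with the dimethoxymethyl member the lower.

At ωB97M-V/def2-TZVP the dimethoxymethyl member shows a reaction energy of 11.2 kcal/mol, the 3-fluorophenyl member one of 12.8 kcal/mol, so that the dimethoxymethyl member lies 1.6 kcal/mol lower.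

The difference, the 3-fluorophenyl member's reaction energy less the dimethoxymethyl member's, is itself a reaction energy: that of a formal exchange, the 3-fluorophenyl member's reaction run forwards and the dimethoxymethyl member's run backwards.

The shifts from M06-2X/def2-TZVP to ωB97M-V/def2-TZVP are +1.8 kcal/mol (the dimethoxymethyl member) and +2.2 kcal/mol (the 3-fluorophenyl member); the difference was +1.2 kcal/mol and becomes +1.6 kcal/mol: a change of 0.4 kcal/mol.

In this class, where 148 pairs of 120 reactions are counted, the median shift of a reaction energy is 1.8 kcal/mol in size, the median change of a difference 0.2 kcal/mol; eight in ten differences change by 0.4 kcal/mol or less; a lower member is named at M06-2X/def2-TZVP in 87 pairs; at ωB97M-V/def2-TZVP that member stays lower in 75, gives way in none, and the call is too close in 12; this pair was itself counted for the class.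

If a further pair from the class is to be judged, the difference at M06-2X/def2-TZVP serves as the estimate at ωB97M-V/def2-TZVP, to within 0.4 kcal/mol eight times out of ten; the lower member stays the lower in 75 of 87 pairs that can be ranked; a difference changes by 0.2 kcal/mol in the median, a reaction energy on its own shifts by 1.8 kcal/mol: at least twice as much; agreement between the two settings is counted; the accuracy of either level is a separate matter.

For this pair the rule is off by 0.4 kcal/mol, a miss within the 0.4 kcal/mol that covers eight pairs in ten; and the dimethoxymethyl member keeps the lower reaction energy from M06-2X/def2-TZVP to ωB97M-V/def2-TZVP.

How often such an estimate holds was counted on some computed cases of the class; for further cases it may hold less often.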